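On seeing `C1[C@@H](C[C@H]([N:8]1C[C@H](CNS(c1cc(C)c(Cl)cc1C)(=O)=O)O)C)C.C(=C)[CH2:4][Br:2]>>C=C[CH2:4][N@@+:8]1(C[C@@H](O)CNS(=O)(=O)c2cc(C)c(Cl)cc2C)C[C@H](C)C[C@H]1C.[Br-:2]`, the forecaster thought of charge: two neutral partners would have to give a cation and a bromide anion. As drawn, the step is an SN2 attack on an alkyl halide by a tertiary amine. The forecaster reasoned that the developing ions would push the barrier up. Several features should bring it down again. The allyl double bond next to C4 should help the carbon at the transition state through overlap with the two changing bonds. Bromide was expected to be a good leaving group, with a weak carbon-bromine bond. The forecaster judged N8 an electron-rich ring nitrogen with three alkyl substituents. The forecaster thought the side chain the most important help of all. Its hydroxyl group and sulfonamide hydrogen should fold toward the departing bromide and stabilise the emerging anion. Against this, the ring methyl group and the branched side chain should oppose the change of N8 to four-coordinate nitrogen. The forecaster reasoned that the primary carbon C4 would offer open access. The forecaster assumed that the same contacts to bromine might also hold the two partners together before reaction, and that this would raise the barrier measured from them. The forecaster concluded with one figure for the barrier and one for each changing bond. The carbon-bromine bond should be clearly stretched at the transition state, and the forecaster expected N8-C4 to remain longer than in the product.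

The source of both energies and geometries is a neural network potential, OrbMol v2. Counting starts at the partners' complex, with gas-phase electronic energy, if nothing else is said. The calculation finds a 28.1 kcal/mol barrier. The blind forecast of 15.0 kcal/mol for the barrier ended up 13.1 kcal/mol too low. GFN2-xTB provided the Wiberg bond orders and the charges. The three reacting atoms span an angle N8-C4-Br2 of 159° at the saddle. The bond that breaks stands as C4-Br2 at 1.96 Å at the reactant end of the path. Next come a bond order of 0.44 for C4-Br2 in the transition structure and C4-Br2 at 2.58 Å at the saddle point. The guess of 2.48 Å for C4-Br2 turned out 0.10 Å too short. The bond that forms stands as N8-C4 at 1.52 Å at the path's product end. Beside this stand a bond order of 0.34 for N8-C4 at the saddle point and N8-C4 at 2.03 Å in the transition state. The forecast of 2.12 Å for N8-C4 came out 0.09 Å too long. A single starting conformer underlies the barrier. The potential aims to copy ωB97M-V in def2-TZVPD.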